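Notes to self on a forecast set against its calculation. The forecaster had the drawn structures, the list of bonds that change, the method and the medium. It had no energy, no length and no bond order from the calculation. The reaction as drawn is `C1CC[C:4](=[CH2:6])[C:9](=[CH2:3])C1.C=C[CH:8]=[O:2]>>C=C[C@@H:8]1[CH2:3][C:9]2=[C:4](CCCC2)[CH2:6][O:2]1`.

What the drawings give. Partner A is `[CH2:3]=[C:9]1CCCC[C:4]1=[CH2:6]`, which bears C3, C4, C6 and C9, and partner B is `C=C[CH:8]=[O:2]`, which bears O2 and C8. Partner A is a six-membered carbocycle with two methylene groups on neighbouring ring carbons, and the methylene carbons are C3 and C6. Partner B is an aldehyde with a vinyl group on C8. C3-C8 forms and C6-O2 forms, so a new six-membered ring with one oxygen closes next to the carbocycle. In the product `C=C[C@@H:8]1[CH2:3][C:9]2=[C:4](CCCC2)[CH2:6][O:2]1` the bond C9-C4 rises to a double bond, C3-C9 drops to a single bond, C4-C6 drops to a single bond and C8-O2 drops to a single bond. The vinyl group on C8 stays as drawn. At the transition state the reacting atoms form a ring of six atoms, and the path treated is the exo one.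

Now the forecaster's reasoning, kept short. The forecaster reasoned that the two methylene groups are already set up for ring closure, so that no cost for arranging them would be paid. The forecaster judged a carbonyl group to be a poor partner for a plain hydrocarbon diene, because it thought the two electronically mismatched and the carbon-oxygen double bond strong. It thought that the vinyl group would help somewhat and that the ready arrangement of the diene would help more. The barrier was therefore expected to lie above that of an ordinary all-carbon ring closure, yet it was expected to stay within reach. On the geometry, the forecaster argued that the carbonyl carbon would be the electrophilic end and the methylene terminus the nucleophilic one. The carbon-carbon bond should then form ahead, and the carbon-oxygen bond was expected to be still long at the saddle point. The forecaster assumed a limited release of energy, since a strong pi bond would be traded for a sigma bond. It concluded that the transition state would be central.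

On to the calculation, geometry before energy. The carbon-carbon contact comes as C3-C8 measuring 2.11 Å at the transition state, against C3-C8 measuring 1.53 Å at the product end of the path. For this distance, the blind forecast of 2.05 Å for C3-C8 at the transition state was 0.06 Å too short, which counts as a hit. The carbon-oxygen contact in the optimised saddle point is C6-O2 measuring 1.99 Å, against C6-O2 measuring 1.41 Å at the product end of the path. The blind forecast of 2.45 Å for C6-O2 at the transition state was 0.46 Å too long. As for the course of the path, the path runs in one stage, and along the path C3-C8 and C6-O2 change together.

Convention for the energies: what follows is electronic energy at ωB97M-V/def2-TZVP on geometries from B3LYP-D3(BJ)/def2-SVP in the gas phase wherever nothing else is named, with each barrier counted from the separated molecules. The geometry level on its own yields a 20.3 kcal/mol barrier in electronic energy above the separated molecules at B3LYP-D3(BJ)/def2-SVP in the gas phase. That climb can be split into what each partner pays and what the pair gets back. Bending costs 26.2 kcal/mol of electronic energy to distort partner A into its transition-state shape at B3LYP-D3(BJ)/def2-SVP in the gas phase. The aldehyde side takes 12.3 kcal/mol of electronic energy to distort partner B into its transition-state shape at B3LYP-D3(BJ)/def2-SVP in the gas phase. What comes back is an electronic interaction energy of -18.1 kcal/mol between the two distorted partners at the transition state at B3LYP-D3(BJ)/def2-SVP in the gas phase. Across the whole step the computed balance is a -27.7 kcal/mol reaction energy in electronic energy between the separate, relaxed molecules of the two sides at ωB97M-V/def2-TZVP//B3LYP-D3(BJ)/def2-SVP in the gas phase. The number to keep for the climb is a 26.7 kcal/mol barrier in electronic energy above the separated molecules at ωB97M-V/def2-TZVP//B3LYP-D3(BJ)/def2-SVP in the gas phase. Here the blind forecast of 24.0 kcal/mol for the barrier in electronic energy above the separated molecules at ωB97M-V/def2-TZVP//B3LYP-D3(BJ)/def2-SVP in the gas phase was 2.7 kcal/mol too low.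

Finally, where the saddle point sits along the bond changes. A note on definitions: the bond orders are of Wiberg's kind, in the IAO basis and the charges are IAO charges, at B3LYP-D3(BJ)/def2-SVP. The two new bonds appear as C3-C8 with a bond order of 0.43 at the transition state and C6-O2 with a bond order of 0.38. In terms of progress, on average the two forming bonds stand at 41% of their change in bond order. On the position of the saddle point, the blind forecast that the transition state would be central holds: the transition state is central.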